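`COC(=O)c1cccc([C:6]#[N+:3][S-:7])c1.C[CH:1]=[CH2:9]>>COC(=O)c1cccc([C:6]2=[N:3][S:7][C@H:1](C)[CH2:9]2)c1`

`COC(=O)c1cccc([C:6]#[N+:3][S-:7])c1.CO[CH:1]=[CH2:9]>>COC(=O)c1cccc([C:6]2=[N:3][S:7][C@H:1](OC)[CH2:9]2)c1`

As drawn, from left to right, either reaction is a 1,3-dipolar cycloaddition of a nitrile sulfide to an alkene.

Same in both reactions: the left-hand molecule. It's a benzene ring with two substituents meta to each other, a methyl ester and the nitrile sulfide unit, which is attached through its carbon C6. C6 is triple-bonded to N3, N3 carries a formal positive charge, and S7, bonded to N3, carries a formal negative charge. The ester takes no part in the bond changes as drawn. The other molecule is a terminal alkene with the double bond C9-C1, where C9 is the bare methylene end and C1 carries one hydrogen and one substituent. Two bonds form in both members: C6-C9 closes one end and S7-C1 closes the other. No bond breaks outright. C9-C1 drops to a single bond, and C6-N3 is drawn double in the product. The one changed group stands on C1, an atom that takes a new bond: a methyl group in the methyl member, whose alkene is propene, and a methoxy group, attached through its oxygen, in the methoxy member, whose alkene is methyl vinyl ether. Each product is a five-membered ring of C6, N3, S7, C1 and C9, with the aryl ring on C6, a methylene at C9 and the changed group on C1, which is drawn as a stereocentre.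

The two barriers have one kind of zero: the separated molecules; no lower barrier is named where the two lie within 1.0 kcal/mol; every barrier below is an electronic energy at B3LYP-D3(BJ)/def2-SVP; both media are asked on one set of geometries, optimised in the gas phase.

In the gas phase the barrier is 4.8 kcal/mol for the methyl member and 3.3 kcal/mol for the methoxy member: the methoxy member has the lower one, by 1.5 kcal/mol.

In a conductor-like polarizable continuum model of acetonitrile the calculation gives 6.8 kcal/mol for the methyl member and 5.0 kcal/mol for the methoxy member; between the two lies a gap of 1.8 kcal/mol, the methoxy member being the lower.

Set against the gas phase, the conductor-like model of acetonitrile moves the methyl member's barrier by +2.0 kcal/mol and the methoxy member's by +1.7 kcal/mol; the methoxy member's barrier less the methyl member's makes a gap of -1.5 kcal/mol before the change and of -1.8 kcal/mol after, a move of 0.3 kcal/mol.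

With 522 pairs of 364 reactions of this class counted, a gap moves by 0.6 kcal/mol in the median where a barrier moves by 2.9 kcal/mol (sizes alone), and by 1.2 kcal/mol or less in eight pairs of ten; where the gap is called in the gas phase, in 284 pairs, the order holds in the conductor-like model of acetonitrile in 235, turns in 1 and is too close to call in 48; the count holds this pair too.

When a further pair of the class is taken up, take the gap in the gas phase as the estimate of the gap in the conductor-like model of acetonitrile, usually to within 1.2 kcal/mol; the barriers themselves move at least twice as far: 2.9 kcal/mol in the median against 0.6 kcal/mol; these numbers leave aside how near the continuum model comes to the truth.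

This pair's gap moves by 0.3 kcal/mol, within the 1.2 kcal/mol that eight of ten keep; the pair's order holds: the methoxy member has the lower barrier in the gas phase and in the conductor-like model of acetonitrile.

How often such an estimate holds was counted on some computed cases of the class; for further cases it may hold less often.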